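`CC(=O)OC[C:4](=[CH2:1])[CH2:9][O:6][C:8]#[N:3]`

Take the ring of six reacting atoms at the saddle point: N3, C8, O6, C9, C4 and C1, in this step, `CC(=O)OC[C:4](=[CH2:1])[CH2:9][O:6][C:8]#[N:3]>>CC(=O)OC[C:4]([CH2:1][N:3]=[C:8]=[O:6])=[CH2:9]`. As drawn, from left to right, this step is a [3,3]-sigmatropic rearrangement of an allylic cyanate or thiocyanate to an isocyanate or isothiocyanate.

What do you see on the left? C4 carries a double bond to the methylene end C1 and a single bond to C9. C9 holds O6, O6 holds C8, and C8 is triple-bonded to N3. On the right, C1 holds N3, C4 is double-bonded to C9, and N3, C8 and O6 form a chain joined by two double bonds.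

Which bonds must change? N3-C1 forms and O6-C9 breaks. C4-C1 drops to a single bond, C9-C4 rises to a double bond, and C8-O6 rises to a double bond. N3-C8 is drawn triple on the left and double on the right. The ester group, on the other methylene of C4, is drawn alike on both sides.

The saddle point and the minima on both sides were optimised at B3LYP-D3(BJ)/def2-SVP, and every other level you meet here is a single point on those geometries. Two questions are open. How high is the barrier, and what does the reaction energy come to at each level?

What follows is electronic energy at B3LYP-D3(BJ)/def2-SVP in the gas phase, with each barrier counted from the reactant at its lowest located minimum, wherever nothing else is named. For this step the calculation gives a barrier of 15.9 kcal/mol above the reactant at its lowest located minimum, in electronic energy at B3LYP-D3(BJ)/def2-SVP in the gas phase. The reaction itself comes with a reaction energy that comes to -31.2 kcal/mol between the reactant and the product, each at its lowest located minimum, in electronic energy at B3LYP-D3(BJ)/def2-SVP in the gas phase.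

Now keep those structures and turn to B3LYP-D3(BJ)/def2-TZVP. What do you get? You get a barrier of 14.1 kcal/mol above the reactant at its lowest located minimum, in electronic energy at B3LYP-D3(BJ)/def2-TZVP//B3LYP-D3(BJ)/def2-SVP in the gas phase. The reaction side of the same step shows a reaction energy that comes to -28.7 kcal/mol between the reactant and the product, each at its lowest located minimum, in electronic energy at B3LYP-D3(BJ)/def2-TZVP//B3LYP-D3(BJ)/def2-SVP in the gas phase. Which way does the barrier shift, and by how much? Set against B3LYP-D3(BJ)/def2-SVP, B3LYP-D3(BJ)/def2-TZVP//B3LYP-D3(BJ)/def2-SVP lowers the barrier, counted from the reactant at its lowest located minimum, by 1.8 kcal/mol; both barriers are in electronic energy in the gas phase.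

One more single point on the same structures remains. Here the calculation finds a barrier of 17.4 kcal/mol above the reactant at its lowest located minimum, in electronic energy at B3LYP/6-31G(d)//B3LYP-D3(BJ)/def2-SVP in the gas phase. For the reaction you read a reaction energy that comes to -28.1 kcal/mol between the reactant and the product, each at its lowest located minimum, in electronic energy at B3LYP/6-31G(d)//B3LYP-D3(BJ)/def2-SVP in the gas phase. And the shift in the barrier? Set against B3LYP-D3(BJ)/def2-SVP, B3LYP/6-31G(d)//B3LYP-D3(BJ)/def2-SVP raises the barrier, counted from the reactant at its lowest located minimum, by 1.5 kcal/mol; both barriers are in electronic energy in the gas phase.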